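`C[C@:8]1(c2ccc(Br)cc2)[CH:2]=[CH:7][CH2:5][S:6]1(=O)=O`

The reactant is a five-membered ring of one sulfur atom and four carbon atoms. C8 is the ring carbon that carries a methyl group and a bromophenyl group, and it has no hydrogen. Its neighbours in the ring are S6 and C2. S6 bears two oxygen atoms and has C5, a methylene carbon, as its other ring neighbour. C2 and C7 each carry one hydrogen and are joined by the ring's only double bond, and C7 is bonded to C5. The two carbon atoms on S6 differ in what they carry: two groups on C8, two hydrogens on C5.

The step as drawn is `C[C@:8]1(c2ccc(Br)cc2)[CH:2]=[CH:7][CH2:5][S:6]1(=O)=O>>C/[C:8](c1ccc(Br)cc1)=[CH:2]\[CH:7]=[CH2:5].O=[S:6]=O`. As drawn, from left to right, this step is a cheletropic loss of sulfur dioxide from a 3-sulfolene to a diene.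

Two bonds break, C8-S6 and C5-S6, and they are the two bonds that hold S6 in the ring. S6 leaves with both of its oxygen atoms. The four carbon atoms stay in one chain, running C8, C2, C7, C5, and the methyl and bromophenyl groups stay on C8. Along that chain C8-C2 rises to a double bond, C2-C7 drops to a single bond, and C7-C5 rises to a double bond.

Energies and bond orders enter from here on. Unless something else is named, an energy here is an electronic energy at B3LYP-D3(BJ)/def2-SVP in the gas phase, and a barrier is counted from the minimum at the reactant end of the path. The charges are IAO charges and the bond orders are of Wiberg's kind, in the IAO basis. How do C8-S6 and C5-S6 stand at a point on the climb? At 26% of the stretch of the path in which the bonds change the electronic energy at B3LYP-D3(BJ)/def2-SVP in the gas phase is 11.8 kcal/mol above the minimum at the reactant end of the path, with C8-S6 at 2.24 Å (bond order 0.45), C5-S6 at 1.99 Å (0.63).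

Where does the transition state lie? The transition state comes at 50% of the stretch of the path in which the bonds change. How far have the bond changes come there? Judged by how far the bond changes have come, the transition state is central. The path has a single stage.

How high is this transition state? The climb to it comes out as a barrier of 17.7 kcal/mol in electronic energy above the minimum at the reactant end of the path at B3LYP-D3(BJ)/def2-SVP in the gas phase. Beside it stands a barrier of 32.3 kcal/mol in electronic energy above the minimum at the reactant end of the path at ωB97M-V/def2-TZVP//B3LYP-D3(BJ)/def2-SVP in the gas phase.

Now S6 and its two carbon neighbours once more, with C8-S6 and C5-S6 to read: at 74% of the stretch of the path in which the bonds change the electronic energy at B3LYP-D3(BJ)/def2-SVP in the gas phase is 13.5 kcal/mol above the minimum at the reactant end of the path, with C8-S6 at 2.64 Å (bond order 0.10), C5-S6 at 2.59 Å (0.14). The point at 74% of that stretch is not the path's end: its energy stands 15.1 kcal/mol above the minimum at the product end of the path. The step has a -1.6 kcal/mol reaction energy in electronic energy between the minima at the two ends of the path at B3LYP-D3(BJ)/def2-SVP in the gas phase. On the same geometries the more reliable ωB97M-V/def2-TZVP gives this step a reaction energy of +11.4 kcal/mol. In electronic energy the step is therefore uphill, not downhill.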